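Bonds to settle for `F[C:4]F.COC(=O)[C:5](Br)=[CH2:2]>>COC(=O)[C@:5]1(Br)[C:4](F)(F)[CH2:2]1`: C4-C2 forms, C4-C5 forms, and C2-C5 drops to a single bond. No atom leaves. As drawn, from left to right, this step is an addition of a singlet carbene to an alkene (cyclopropanation).

Left side, two molecules. `F[C:4]F` is difluorocarbene: C4 is a neutral carbon with two fluorines on it, two bonds in all and no hydrogen. `[CH2:2]=[C:5](Br)C(=O)OC` is a methyl ester of an acrylic acid with bromine on its alkene, and that alkene is the C2-C5 double bond. C2 is the bare methylene end, with two hydrogens. C5 is the other end and bears the bromine and the ester group, whose carbonyl carbon is bonded straight to C5. The alkene's two ends are unlike as drawn: every substituent stands on C5 and none on C2.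

Right side, one molecule: `COC(=O)[C@@:5]1(Br)[CH2:2][C:4]1(F)F`, a cyclopropane, whose three-membered ring is new. C4 has four bonds on this side, two to fluorine and one each to C2 and C5. C5 is drawn with a defined configuration, as a stereocentre carrying four different groups, and the alkene on the left has no such centre.

Both reaction energies are taken between the separate, relaxed molecules of the two sides, the reactant side's energy being taken off the product side's; a single level serves throughout, B3LYP-D3(BJ)/def2-SVP in the gas phase, for geometries and harmonic frequencies too; in this class two molecules become one. For this step the calculation gives a reaction energy of -51.4 kcal/mol in electronic energy and of -47.6 kcal/mol with zero-point energy: its correction is +3.8 kcal/mol. The correction is a change in zero-point energy, the energy that every vibration keeps even at absolute zero: one molecule made from two has more vibrations than the two had together. Taking every class together, over 22,029 computed steps in which two molecules become one, none larger than 28 non-hydrogen atoms, the median correction is +4.5 kcal/mol, four in five from +3.4 kcal/mol to +5.6 kcal/mol; for a step whose class is not counted, that gives: electronic reaction energy plus 4.5 kcal/mol, margin 1.1 kcal/mol. That count is mostly of cycloadditions, though, and a whole class of any kind can lie outside its margin. In this one class 134 steps are counted: median correction +4.0 kcal/mol, four fifths of them between +3.6 kcal/mol and +4.3 kcal/mol; the step told here stands inside that range. The reaction energy with zero-point energy of a further step of this class is estimated by its electronic reaction energy plus 4.0 kcal/mol, the margin being 0.4 kcal/mol (how far that range reaches from its median); such a margin covers the correction alone and says nothing of how accurate either reaction energy is. On this step, by the count of molecules alone, -51.4 kcal/mol plus 4.5 kcal/mol gives -46.9 kcal/mol, 0.7 kcal/mol from the computed -47.6 kcal/mol: inside the count's margin of 1.1 kcal/mol. By the class's rule the estimate is -51.4 kcal/mol plus 4.0 kcal/mol, or -47.4 kcal/mol: a gap of 0.2 kcal/mol to the computed -47.6 kcal/mol, inside that rule's margin of 0.4 kcal/mol; on this step the class's rule is the closer of the two.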